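How high is the barrier of the step `C1CC[CH:5]=[N+:6]([O-:4])C1.FC(F)(F)OC[C:1]#[CH:3]>>FC(F)(F)OC[C:1]1=[CH:3][O:4][N:6]2CCCC[C@@H:5]21`, and how far does that number differ from one level of theory to the next?

In `[O-:4][N+:6]1=[CH:5]CCCC1`, C5 carries one hydrogen and a ring methylene and is double-bonded to N6. N6 bears the positive formal charge, the negatively charged O4 and a second ring methylene, and four methylenes in all complete the six-membered ring with C5 and N6. In `[CH:3]#[C:1]COC(F)(F)F`, C3 is the terminal alkyne carbon and carries a hydrogen. C1 carries a methylene group, whose oxygen bears the trifluoromethyl group. Two bonds form, C5-C1 and O4-C3. C5-N6 drops to a single bond, and C1-C3 is drawn as a triple bond on the left and a double bond on the right. In the product, C5, C1, C3, O4 and N6 make up a five-membered ring that shares the C5-N6 bond with the six-membered ring. At the saddle point the reacting atoms form a ring of five atoms.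

The step drawn here, read from left to right, is a 1,3-dipolar cycloaddition of a nitrone to an alkyne.

The saddle point and the minima on both sides were optimised at B3LYP-D3(BJ)/def2-SVP, and each other level is a single point on those structures. What does each level give for this step?

The level is B3LYP-D3(BJ)/def2-SVP in the gas phase, the energies are given in electronic energy and a barrier is counted from the complex of the two partners, unless something else is named. The step has a 15.9 kcal/mol barrier in electronic energy above the complex of the two partners at B3LYP-D3(BJ)/def2-SVP in the gas phase. Between its two ends lies a reaction energy that comes to -40.0 kcal/mol in electronic energy between the minima at the two ends of the path at B3LYP-D3(BJ)/def2-SVP in the gas phase.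

The next level leaves off the dispersion term. The calculation there has an 18.4 kcal/mol barrier in electronic energy above the complex of the two partners at B3LYP/def2-SVP//B3LYP-D3(BJ)/def2-SVP in the gas phase. For the whole step it has a reaction energy that comes to -37.2 kcal/mol in electronic energy between the minima at the two ends of the path at B3LYP/def2-SVP//B3LYP-D3(BJ)/def2-SVP in the gas phase. At B3LYP-D3(BJ)/def2-SVP, in electronic energy, the D3(BJ) dispersion term lowers the barrier, counted from the complex of the two partners, by 2.5 kcal/mol.

What do other basis sets give? The first of these single points comes to a 15.7 kcal/mol barrier in electronic energy above the complex of the two partners at B3LYP-D3(BJ)/6-31G(d)//B3LYP-D3(BJ)/def2-SVP in the gas phase. The step as a whole shows a reaction energy that comes to -41.5 kcal/mol in electronic energy between the minima at the two ends of the path at B3LYP-D3(BJ)/6-31G(d)//B3LYP-D3(BJ)/def2-SVP in the gas phase. In electronic energy in the gas phase, the change from B3LYP-D3(BJ)/def2-SVP to B3LYP-D3(BJ)/6-31G(d)//B3LYP-D3(BJ)/def2-SVP moves the barrier, counted from the complex of the two partners, by 0.2 kcal/mol: the two values count as about the same.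

The second basis set yields an 18.8 kcal/mol barrier in electronic energy above the complex of the two partners at B3LYP-D3(BJ)/def2-TZVP//B3LYP-D3(BJ)/def2-SVP in the gas phase. Its counterpart for the whole step is a reaction energy that comes to -34.6 kcal/mol in electronic energy between the minima at the two ends of the path at B3LYP-D3(BJ)/def2-TZVP//B3LYP-D3(BJ)/def2-SVP in the gas phase. In electronic energy in the gas phase, the change from B3LYP-D3(BJ)/def2-SVP to B3LYP-D3(BJ)/def2-TZVP//B3LYP-D3(BJ)/def2-SVP raises the barrier, counted from the complex of the two partners, by 2.9 kcal/mol.

Two other functionals remain. One of them yields a 19.9 kcal/mol barrier in electronic energy above the complex of the two partners at M06-2X/def2-TZVP//B3LYP-D3(BJ)/def2-SVP in the gas phase. For the whole step it has a reaction energy that comes to -40.3 kcal/mol in electronic energy between the minima at the two ends of the path at M06-2X/def2-TZVP//B3LYP-D3(BJ)/def2-SVP in the gas phase. In electronic energy in the gas phase, the change from B3LYP-D3(BJ)/def2-SVP to M06-2X/def2-TZVP//B3LYP-D3(BJ)/def2-SVP raises the barrier, counted from the complex of the two partners, by 4.0 kcal/mol.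

The other yields a 16.5 kcal/mol barrier in electronic energy above the complex of the two partners at PBE0-D3(BJ)/def2-TZVP//B3LYP-D3(BJ)/def2-SVP in the gas phase. Beside this stands a reaction energy that comes to -43.6 kcal/mol in electronic energy between the minima at the two ends of the path at PBE0-D3(BJ)/def2-TZVP//B3LYP-D3(BJ)/def2-SVP in the gas phase. In electronic energy in the gas phase, the change from B3LYP-D3(BJ)/def2-SVP to PBE0-D3(BJ)/def2-TZVP//B3LYP-D3(BJ)/def2-SVP moves the barrier, counted from the complex of the two partners, by 0.6 kcal/mol: the two values count as about the same.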